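Which bonds have to be made and broken in the step `C[C:8]([CH3:6])=[CH:3][CH-:1][N+:9]#[C:4]c1cccc(C(F)(F)F)c1>>C[C:8](=[CH2:6])/[CH:3]=[CH:1]\[N:9]=[CH:4]\c1cccc(C(F)(F)F)c1`, and what molecule stands on each side?

The bond H6-C4 has to be made and the bond H6-C6 has to be broken. As drawn, from left to right, this step is a [1,6] shift of hydrogen from a methyl group, cis to the dipole on the far carbon of the vinyl group, to the nitrile carbon of a C-vinyl nitrile ylide, giving a 2-azatriene.

The reactant, `C[C:8]([CH3:6])=[CH:3][CH-:1][N+:9]#[C:4]c1cccc(C(F)(F)F)c1`, is a nitrile ylide: N9 carries a formal positive charge, C1 carries a formal negative charge, and N9 is joined to C4 by a triple bond. The product, `[CH2:6]=[C:8](C)/[CH:3]=[CH:1]\[N:9]=[CH:4]\c1cccc(C(F)(F)F)c1`, carries no formal charge, and N9 is joined to C4 by a double bond. Each side is a single molecule, and the two are isomers. H6 starts on C6, one of the two methyl groups on C8, and ends on C4. In the reactant, C6, C8, C3, C1, N9 and C4 form an unbranched chain of six atoms, with H6 leaving one end and arriving at the other. On the product side C6 is a methylene end, and C6-C8 rises to a double bond. C8-C3 drops to a single bond, and C3-C1 rises to a double bond. C4 carries a phenyl ring with a trifluoromethyl group meta to C4, and on the product side it carries the former H6 as well. Across the C3-C1 double bond of the product, C8 and N9 stand cis as drawn. Across the double bond from N9 to C4, the phenyl ring stands trans to C1 and H6 stands cis to C1.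

Throughout this class one molecule becomes another; everything here is at B3LYP-D3(BJ)/def2-SVP in the gas phase, the geometries and harmonic frequencies too; a reaction energy here is the product side's energy less the reactant side's, taken between the reactant and the product, each at its lowest located minimum; for the free energies every species is an ideal gas at 1 atm and 298.15 K; the entropy term is minus the temperature times the change of entropy, product side less reactant side, a plus sign for entropy lost. A correction of +2.9 kcal/mol leads from this step's reaction energy of -25.0 kcal/mol in electronic energy to -22.1 kcal/mol in free energy. The correction splits into +0.7 kcal/mol from zero-point energy and thermal enthalpy and +2.2 kcal/mol from the entropy term. Across all classes, over 17,607 computed steps in which one molecule becomes another (none larger than 26 non-hydrogen atoms), the median correction is +0.1 kcal/mol, four in five from -1.6 kcal/mol to +3.1 kcal/mol; where no class is known, the rule by the count of molecules adds nothing to the electronic reaction energy; keep a margin of 3.0 kcal/mol. Counting this class alone, 166 steps give a median correction of +2.2 kcal/mol, four in five between +1.3 kcal/mol and +3.2 kcal/mol; the step told here stands inside that range. For a further step of the class: add 2.2 kcal/mol to its electronic reaction energy to obtain the one in free energy; margin 1.0 kcal/mol, the greatest distance from the median inside that range; at least four in five of the counted steps lie within it; the margins told here describe the correction's spread, not the reaction energy's accuracy. On this step the rule by the count of molecules adds nothing: -25.0 kcal/mol against -22.1 kcal/mol computed, 2.9 kcal/mol apart, inside the count's margin of 3.0 kcal/mol. The class's rule yields -25.0 kcal/mol plus 2.2 kcal/mol, that is -22.8 kcal/mol, and leaves 0.7 kcal/mol to the computed -22.1 kcal/mol: inside the class's margin of 1.0 kcal/mol; the nearer estimate is the class's.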